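`FC(F)(F)[C:2]#[N+:5][S-:4].C[C:6](c1ncco1)=[O:3]`

Note to self: start from the drawing. On the left, C2 of the nitrile sulfide `FC(F)(F)[C:2]#[N+:5][S-:4]` carries a trifluoromethyl group and stands at one end of the chain C2, N5, S4, with the sulfur at the other end. C6 of the ketone `C[C:6](=[O:3])c1ncco1` carries a methyl group and an oxazole ring, attached through the ring carbon that stands between the ring nitrogen and the ring oxygen. O3 is the carbonyl oxygen on C6. With labels, the whole step is `FC(F)(F)[C:2]#[N+:5][S-:4].C[C:6](c1ncco1)=[O:3]>>C[C@:6]1(c2ncco2)[S:4][N:5]=[C:2](C(F)(F)F)[O:3]1`. The step drawn here, read from left to right, is a 1,3-dipolar cycloaddition of a nitrile sulfide to a carbonyl group.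

The nitrile sulfide is drawn with a triple bond C2-N5, a formal plus charge on N5 and a formal minus charge on S4. The ketone brings the double bond O3-C6. The right side is a single molecule, `C[C@@:6]1(c2ncco2)[O:3][C:2](C(F)(F)F)=[N:5][S:4]1`, with a new five-membered ring of two carbons, one nitrogen, one oxygen and one sulfur. Read from the sulfur, that ring runs S4, N5, C2, O3, C6 and back to S4. Two bonds are new: C2-O3 forms between the carbon end of the chain and the carbonyl oxygen, and S4-C6 forms between the sulfur end and the carbonyl carbon. Nothing breaks outright: O3-C6 drops to a single bond, and C2-N5, triple in the nitrile sulfide, is double in the product. The product is drawn with no formal charge on N5 or S4. C6 is a stereocentre in the product, and the drawing gives one configuration of it.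

The class is one in which two molecules become one; the level is B3LYP-D3(BJ)/def2-SVP in the gas phase, for geometries and harmonic frequencies too; both reaction energies are differences between the separate, relaxed molecules of the two sides, product side less reactant side. This step has an electronic reaction energy of -35.0 kcal/mol; with zero-point energy it stands at -31.9 kcal/mol: a correction of +3.1 kcal/mol. Every vibration keeps some energy even at absolute zero, its zero-point energy; two molecules end as one, so free motion has turned into further vibrations, and the product side holds more zero-point energy. Across all classes, over 22,029 computed steps in which two molecules become one (none larger than 28 non-hydrogen atoms), the middle one of the corrections is +4.5 kcal/mol; four in five stay between +3.4 kcal/mol and +5.6 kcal/mol; where no class is known, add 4.5 kcal/mol to the electronic reaction energy and keep a margin of 1.1 kcal/mol. That count is mostly of cycloadditions, though, and a whole class of any kind can lie outside its margin. Narrowed to this class (63 counted steps) the median correction is +3.7 kcal/mol and four in five fall between +3.1 kcal/mol and +4.6 kcal/mol; this step's own correction lies at the lower end of that range. The finer rule puts the reaction energy with zero-point energy of a further step of the class at its electronic reaction energy plus 3.7 kcal/mol, margin 0.9 kcal/mol, that range's farthest reach from its median; such a margin covers the correction alone and says nothing of how accurate either reaction energy is. For this step the coarser estimate is -30.5 kcal/mol, the computed value -31.9 kcal/mol: 1.4 kcal/mol away, outside the coarser rule's margin of 1.1 kcal/mol. By the class's median, -35.0 kcal/mol plus 3.7 kcal/mol, the estimate for this step is -31.3 kcal/mol: a gap of 0.6 kcal/mol to the computed -31.9 kcal/mol, inside the class's margin of 0.9 kcal/mol; the nearer estimate is the class's. B3LYP-D3(BJ)/def2-SVP puts this step's electronic reaction energy too high: on the same geometries ωB97M-V/def2-TZVP gives -44.4 kcal/mol.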